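Read the two molecules as drawn. The diene `CO[c:1]1[cH:4][cH:8][cH:6]o1` is a five-membered ring with one oxygen atom, and its carbon C1 bears a methoxy group, while C6 at the other side of the ring oxygen bears only hydrogen. The alkene `CO/[CH:3]=[CH:9]/C#N` carries a methoxy group on C3 and a cyano group on C9.

Which bonds must change? C1-C9 forms and C6-C3 forms, and the product `CO[C@H:3]1[C@@H:6]2[CH:8]=[CH:4][C@@:1](OC)(O2)[C@@H:9]1C#N` keeps the ring oxygen as a bridge between C1 and C6. C4-C8 rises to a double bond, whereas C1-C4, C8-C6 and C9-C3 each drop to a single bond. At the endo saddle point the reacting atoms make up a ring of six.

How high should the climb be? The forecaster reasoned that the methoxy group on C1 pushes electron density into the diene and that the cyano group on C9 pulls it out of the alkene. It thought that the methoxy group on C3 would feed density back and blunt this pairing. The forecaster argued that the furan ring would give up its cyclic stabilisation at a cost in energy. For the reaction energy, it reasoned that the trade of two pi bonds for two sigma bonds would be offset by that same cost and by the tension of the bicyclic frame.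

A convention comes before any energy: what follows is electronic energy at ωB97M-V/def2-TZVP on geometries from B3LYP-D3(BJ)/def2-SVP in the gas phase wherever nothing else is named, with each barrier counted from the separated molecules. For this saddle point the calculation finds a barrier in electronic energy above the separated molecules at ωB97M-V/def2-TZVP//B3LYP-D3(BJ)/def2-SVP in the gas phase that comes to 23.6 kcal/mol. On the height of the climb, the blind forecast of 19.0 kcal/mol for the barrier in electronic energy above the separated molecules at ωB97M-V/def2-TZVP//B3LYP-D3(BJ)/def2-SVP in the gas phase came out 4.6 kcal/mol too low. The blind forecast of -12.0 kcal/mol for the reaction energy in electronic energy between the separate, relaxed molecules of the two sides at ωB97M-V/def2-TZVP//B3LYP-D3(BJ)/def2-SVP in the gas phase came out 0.3 kcal/mol too low, which counts as a hit.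

What does the kind of energy do to this number? With the vibrational ground state counted in, going from electronic energy to electronic energy with zero-point energy at B3LYP-D3(BJ)/def2-SVP in the gas phase moves the barrier, counted from the separated molecules, by 0.8 kcal/mol, which counts as about the same. The enthalpy of activation is the difference in heat content between the saddle point and the starting molecules, thermal terms included. For that quantity, going from electronic energy to enthalpy at B3LYP-D3(BJ)/def2-SVP in the gas phase moves the barrier, counted from the separated molecules, by 0.3 kcal/mol, which counts as about the same. The next kind is free energy, where going from electronic energy to free energy (harmonic, 1 atm) at B3LYP-D3(BJ)/def2-SVP in the gas phase raises the barrier, counted from the separated molecules, by 14.1 kcal/mol. Treating the low modes after Grimme leads to a barrier in free energy (low modes after Grimme, 1 atm) above the separated molecules at ωB97M-V/def2-TZVP//B3LYP-D3(BJ)/def2-SVP in the gas phase that comes to 38.2 kcal/mol. With the other standard state the same treatment yields a barrier in free energy (low modes after Grimme, 1 M) above the separated molecules at ωB97M-V/def2-TZVP//B3LYP-D3(BJ)/def2-SVP in the gas phase that comes to 36.3 kcal/mol.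

What do other levels give on the same geometries? Side by side, on the geometries optimised at B3LYP-D3(BJ)/def2-SVP, the saddle point's and those of the minima on both sides, the barrier in electronic energy above the separated molecules in the gas phase comes to 20.3 kcal/mol at B3LYP-D3(BJ)/def2-SVP, 18.9 kcal/mol at B3LYP-D3(BJ)/6-31G(d), 21.7 kcal/mol at M06-2X/6-311+G(d,p), 20.3 kcal/mol at M06-2X/6-31G(d) and 23.6 kcal/mol at ωB97M-V/def2-TZVP.

What does a surrounding medium do? For acetonitrile, going from the gas phase to the SMD (solvation model based on density) continuum model of acetonitrile at B3LYP-D3(BJ)/def2-SVP, in electronic energy, moves the barrier, counted from the separated molecules, by 0.7 kcal/mol, which counts as about the same. For toluene, going from the gas phase to the SMD (solvation model based on density) continuum model of toluene at B3LYP-D3(BJ)/def2-SVP, in electronic energy, moves the barrier, counted from the separated molecules, by 0.6 kcal/mol, which counts as about the same.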